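`O[O-:2].C=C[CH2:4][F:3]`

Look at the two structures on the board with me. On seeing them, the forecaster thought at once of a substitution in which an anionic oxygen displaces fluoride from a methylene carbon next to a double bond. You can read the bookkeeping straight off the drawing: O2-C4 forms, C4-F3 breaks, and the negative charge ends on F3. The whole event is `O[O-:2].C=C[CH2:4][F:3]>>C=C[CH2:4][O:2]O.[F-:3]`.

What would set the height of the barrier? The forecaster reasoned that the neighbouring double bond would overlap with the orbital developing on the reacting carbon and should ease the climb. It reasoned also that an anion whose charged oxygen has a lone-pair oxygen beside it should be a stronger nucleophile than its basicity alone would suggest. On the other side, the forecaster argued that the carbon-fluorine bond would be costly to break and that fluoride should be a reluctant leaving group, though it thought that a polar medium would steady the departing charge. From a complex in which the anion already sits near the carbon, it expected a barrier of middling height.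

And the geometry? The forecaster argued that a poor leaving group would demand a good deal of stretching of the breaking bond. The forming bond was expected to be still long, since the forecaster thought that a strong nucleophile would need no close approach. Weighing a reaction that should release energy against a breaking bond that should be strong, the forecaster judged that the transition state would be central.

Now to the calculation, and names come before anything else: partner A is `[O-:2]O`, which bears O2, and partner B is `C=C[CH2:4][F:3]`, which bears F3 and C4. Begin with the bond that forms. The optimised saddle point has an O2-C4 distance of 2.10 Å at the transition state, and the bond ends up with an O2-C4 distance of 1.43 Å at the product end of the path. On this distance, the blind forecast of 2.05 Å for O2-C4 at the transition state came out 0.05 Å too short, which counts as a hit. Turn then to the leaving group. The path starts with a C4-F3 distance of 1.42 Å at the reactant end of the path, and at the top you find a C4-F3 distance of 1.81 Å at the transition state. The forecast of 1.90 Å for C4-F3 came out 0.09 Å too long, which counts as a hit.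

Is this really a saddle point for the exchange? The structure carries a single imaginary frequency of 515i cm-1, and of the stretching of the two forming and breaking bonds in the imaginary mode, C4-F3 makes up 54%.

How much does each partner pay to reach that geometry? For this you need a convention on energies: unless something else is named, an energy here is an electronic energy at ωB97M-V/def2-TZVP on geometries from B3LYP-D3(BJ)/ma-def2-SVP (with p functions on hydrogen) in a conductor-like polarizable continuum model of acetonitrile, and a barrier is counted from the complex of the two partners; the geometries were optimised in that medium too. With that settled, the electronic distortion energy of partner A at B3LYP-D3(BJ)/ma-def2-SVP (with p functions on hydrogen) in a conductor-like polarizable continuum model of acetonitrile, 0.6 kcal/mol, is smaller than that of partner B, 20.8 kcal/mol. Set against these costs stands an electronic interaction energy of -11.9 kcal/mol between the two distorted partners at the transition state at B3LYP-D3(BJ)/ma-def2-SVP (with p functions on hydrogen) in a conductor-like polarizable continuum model of acetonitrile.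

How high is the climb itself? Computed for this pair is a barrier of 14.0 kcal/mol in electronic energy above the complex of the two partners at ωB97M-V/def2-TZVP//B3LYP-D3(BJ)/ma-def2-SVP (with p functions on hydrogen) in a conductor-like polarizable continuum model of acetonitrile. As to that height, the blind forecast of 18.0 kcal/mol for the barrier in electronic energy above the complex of the two partners at ωB97M-V/def2-TZVP//B3LYP-D3(BJ)/ma-def2-SVP (with p functions on hydrogen) in a conductor-like polarizable continuum model of acetonitrile came out 4.0 kcal/mol too high. Beyond the top, the two ends of the path are linked by a -18.8 kcal/mol reaction energy in electronic energy between the minima at the two ends of the path at ωB97M-V/def2-TZVP//B3LYP-D3(BJ)/ma-def2-SVP (with p functions on hydrogen) in a conductor-like polarizable continuum model of acetonitrile.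

One question is left: where along the change of bonding does the saddle point lie? A definition is needed here: by bond order is meant the Wiberg bond order in the IAO basis, at B3LYP-D3(BJ)/ma-def2-SVP (with p functions on hydrogen). In that measure, O2-C4 has covered 34% of the way to its product bond order at the transition state, while C4-F3 has covered 49% of the way to its product bond order. On average the two forming and breaking bonds stand at 41% of their change in bond order. Regarding the position of the saddle point, the blind forecast that the transition state would be central holds: the transition state is central.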